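`CN(C)C(=O)[C@H:5]([CH3:9])[Se@:2](C)=[O:4]>>CN(C)C(=O)[CH:5]=[CH2:9].C[Se:2][OH:4]`

`C[Se@:2]([C@@H:5](C#N)[CH3:9])=[O:4]>>N#C[CH:5]=[CH2:9].C[Se:2][OH:4]`

One class holds both reactions shown: taken from left to right as drawn, either one is a selenoxide syn elimination.

The single change between the two structures is one group on C5: a dimethylcarbamoyl group in the 1-(dimethylcarbamoyl)ethyl member, a cyano group in the 1-cyanoethyl member. The left-hand side of each reaction holds one molecule, a selenoxide in which Se2 carries a methyl group, a double bond to O4, and C5. C5 bears one hydrogen, the changed group and the methyl carbon C9, and H9 is one of the three hydrogens on C9. The right-hand side holds two molecules. One is the alkene that contains C5 and C9; the other is a selenium compound in which Se2 carries the methyl group and the hydroxyl group made of O4 and the former H9. The bond changes are the same in both reactions. H9-O4 is the new bond, while H9-C9 and C5-Se2 break. C9-C5 rises to a double bond, and Se2-O4 drops to a single bond. On both sides the changed group is bonded directly to C5, an atom whose bonds change. On the left-hand side C5 is the carbon attached to Se2, and on the right-hand side it is an alkene carbon. No atom of the changed group is itself a labelled reacting atom.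

The level B3LYP-D3(BJ)/def2-SVP and electronic energy are common to the four reaction energies; which member has the lower, that is the more negative, reaction energy is said only for differences above 1.0 kcal/mol; both reaction energies are defined alike: the difference between the separate, relaxed molecules of the two sides, with the left-hand side subtracted; structures are not part of the comparison: reactants and products are the gas-phase ones in both media.

In the gas phase, 8.1 kcal/mol is computed as the reaction energy of the 1-(dimethylcarbamoyl)ethyl member, 2.5 kcal/mol as that of the 1-cyanoethyl member: a difference of 5.6 kcal/mol, and the 1-cyanoethyl member lies lower.

For the reaction energy in a conductor-like polarizable continuum model of toluene the calculation returns 7.6 kcal/mol for the 1-(dimethylcarbamoyl)ethyl member and 2.7 kcal/mol for the 1-cyanoethyl member: the 1-cyanoethyl member is lower in reaction energy by 4.9 kcal/mol.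

The difference, the 1-cyanoethyl member's reaction energy less the 1-(dimethylcarbamoyl)ethyl member's, is itself a reaction energy: that of a formal exchange, the 1-cyanoethyl member's reaction run forwards and the 1-(dimethylcarbamoyl)ethyl member's run backwards.

On going from the gas phase to the conductor-like model of toluene the reaction energy of the 1-(dimethylcarbamoyl)ethyl member shifts by -0.5 kcal/mol, the one of the 1-cyanoethyl member by +0.2 kcal/mol; the difference reads -5.6 kcal/mol in the gas phase and -4.9 kcal/mol in the conductor-like model of toluene and so changes by 0.7 kcal/mol.

Within the class (67 counted pairs from 71 reactions), 0.5 kcal/mol is the median size of a difference's change, 0.4 kcal/mol that of a reaction energy's shift; in eight pairs out of ten the change is 0.9 kcal/mol or less; a lower member can be named in the gas phase in 49 pairs: in the conductor-like model of toluene the same member is lower in 44, the other in none, and the call is too close in 5; the pairs counted for the class include this pair.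

For a pair of the class that was not counted, the difference in the gas phase serves as the estimate in the conductor-like model of toluene, to within 0.9 kcal/mol eight times out of ten; the ranking is kept in 44 of 49 ranked pairs; single reaction energies are shifted no more than differences in this class: 0.4 kcal/mol against 0.5 kcal/mol in the median; the 0.9 kcal/mol reflects how the differences scatter, not how accurate the continuum model is.

This pair's own difference changes by 0.7 kcal/mol between the two settings, within the rule's 0.9 kcal/mol; the 1-cyanoethyl member stays the lower member, in the gas phase and in the conductor-like model of toluene.

How often such an estimate holds was counted on some computed cases of the class; for further cases it may hold less often.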